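`CC(C)[C@@H:5]1[CH:3]=[CH:1][CH:9]=[CH:7]1`

Two bonds have to be dealt with, H5-C7 to be made and H5-C5 to be broken, and both are read off `CC(C)[C@@H:5]1[CH:3]=[CH:1][CH:9]=[CH:7]1>>CC(C)[C:5]1=[CH:3][CH:1]=[CH:9][CH2:7]1`. The step drawn here, read from left to right, is a [1,5]-sigmatropic hydrogen shift.

The reactant is a cyclopentadiene: a five-membered carbon ring with two double bonds joined by one single bond, carrying one isopropyl group. The saturated ring carbon is C5. It bears the isopropyl group and the hydrogen H5, and its two ring neighbours are C3 and C7. Going round the ring from C3, C3 is double-bonded to C1, C1 is single-bonded to C9, and C9 is double-bonded to C7. Each of C3, C1, C9 and C7 bears one hydrogen of its own. H5 starts on C5 and ends on C7, the ring neighbour of C5, and C5 and C7 stay joined to each other on both sides of the drawing. The isopropyl group, a central carbon with two methyl groups, stands on C5 on both sides as well, and no bond inside it changes.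

Around the ring, the double bonds are redrawn. C5-C3 rises to a double bond and C3-C1 drops to a single bond. C1-C9 rises to a double bond and C9-C7 drops to a single bond. In the product, C7 is a ring methylene, bearing the former H5 beside its own hydrogen. C5 now bears the isopropyl group and no hydrogen, and it is a carbon of the new diene.

Barriers from the reactant at its lowest located minimum, in electronic energy, in the gas phase, on geometries optimised at B3LYP-D3(BJ)/def2-SVP. From M06-2X/def2-TZVP to ωB97M-V/def2-TZVP this step's barrier goes from 23.6 kcal/mol to 24.6 kcal/mol: by +1.0 kcal/mol. Over 502 steps of the class, computed alike, that change has a median of +0.2 kcal/mol; its middle eight tenths run from -0.4 kcal/mol to +1.0 kcal/mol: this step lies at the upper edge of that span. Between M06-2X/def2-TZVP and ωB97M-V/def2-TZVP the class's median move is small, +0.2 kcal/mol: on a next step of this class computed alike it is the allowance that counts: 0.8 kcal/mol around the barrier at M06-2X/def2-TZVP with the median added, as in eight of ten or more of these steps. Held against this step: the sum, 23.8 kcal/mol, lies 0.8 kcal/mol from the barrier at ωB97M-V/def2-TZVP, 24.6 kcal/mol: inside the allowance.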